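`CC(=O)[C:8]#[N+:5][O-:2].COB(OC)[C:3]#[CH:6]`

Let us draw the ring in which everything happens: O2, N5, C8, C6 and C3, five reacting atoms in a closed loop at the saddle point. Three of them come from `CC(=O)[C:8]#[N+:5][O-:2]`, where O2 carries the negative formal charge, N5 the positive one, and C8 bears the acetyl group. The other two come from the alkyne `COB(OC)[C:3]#[CH:6]`, where C3 bears the boron with its two methoxy groups and C6 carries a hydrogen.

Now we read off what has to happen to reach `COB(OC)[c:3]1[o:2][n:5][c:8](C(C)=O)[cH:6]1`. C8-C6 forms and O2-C3 forms, so two new bonds close the ring. The boron-bearing carbon ends up next to the ring oxygen, and the carbon with the hydrogen ends up next to the carbon that holds the acetyl group.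

That leaves us with the questions we want on the board. How high is the climb to this saddle point? And when somebody quotes a height for it, which number do they mean?

Let us write our convention on the board: the level is ωB97M-V/def2-TZVP//B3LYP-D3(BJ)/def2-SVP in the gas phase and the energies are given in electronic energy, unless something else is named; a barrier is counted from the complex of the two partners.

With that fixed, our reference value for the cycloaddition is a barrier in electronic energy above the complex of the two partners at ωB97M-V/def2-TZVP//B3LYP-D3(BJ)/def2-SVP in the gas phase that comes to 11.9 kcal/mol.

What happens to this height if we leave every atom where it is and only change the method that evaluates the energy? Set side by side, keeping the structures of the saddle point and of the minima on both sides as B3LYP-D3(BJ)/def2-SVP gave them, the barrier in electronic energy above the complex of the two partners in the gas phase is 9.0 kcal/mol at B3LYP-D3(BJ)/def2-SVP, 11.5 kcal/mol at M06-2X/6-31G(d), 13.3 kcal/mol at M06-2X/def2-TZVP, 12.3 kcal/mol at ωB97X-D/6-311+G(d,p) and 11.9 kcal/mol at ωB97M-V/def2-TZVP.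

We can also look at each method against the one that produced the geometries. As for one of the single-point methods, going from B3LYP-D3(BJ)/def2-SVP to M06-2X/6-31G(d)//B3LYP-D3(BJ)/def2-SVP, in electronic energy in the gas phase, raises the barrier, counted from the complex of the two partners, by 2.5 kcal/mol. With the same functional and another basis, going from B3LYP-D3(BJ)/def2-SVP to M06-2X/def2-TZVP//B3LYP-D3(BJ)/def2-SVP, in electronic energy in the gas phase, raises the barrier, counted from the complex of the two partners, by 4.3 kcal/mol. And for the remaining comparison on our board, going from B3LYP-D3(BJ)/def2-SVP to ωB97X-D/6-311+G(d,p)//B3LYP-D3(BJ)/def2-SVP, in electronic energy in the gas phase, raises the barrier, counted from the complex of the two partners, by 3.3 kcal/mol.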